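On seeing `C[Si](C)(C)[C@:8]12[CH:10]=[CH:1][C@H:7]([O:2][C:5]1=O)[CH:6]=[C:11]2C(F)F>>C[Si](C)(C)[c:8]1[cH:10][cH:1][cH:7][cH:6][c:11]1C(F)F.O=[C:5]=[O:2]` the forecaster thought of a bridging lactone leaving the bicycle as carbon dioxide.

The step drawn here, read from left to right, is a retro-Diels-Alder loss of carbon dioxide from the bicyclic adduct of a 2-pyrone and an alkyne.

In the drawn reactant a six-membered carbocycle holds C8, C10, C1, C7, C6 and C11, with C10-C1 and C11-C6 drawn as double bonds. C8 carries the trimethylsilyl group and C11 the difluoromethyl group. Two atoms bridge the ring: the carbonyl carbon C5 is bound to C8, and the ring oxygen O2 is bound to C7. Two bonds break, C8-C5 and C7-O2. The products are carbon dioxide and a benzene ring that bears both groups on neighbouring carbons.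

The forecaster reasoned that forming the benzene ring and releasing a small gas should supply a very large driving force. It thought the lactone bicycle already well along toward the geometry of the arene. It reasoned that the trimethylsilyl group on C8 should accelerate the step, and that the difluoromethyl group on C11 should partly offset that effect. It concluded that these features should set the height of the barrier.

The forecaster expected the two bonds to break unevenly. It reasoned that stretching C7-O2 should spread allylic cation character from C7 over C6 and C11, while the departing oxygen should take on carboxylate character. It pictured that motion as cheaper than a homolytic-looking stretch of C8-C5. It expected C7-O2 to be considerably stretched at the transition state and C8-C5 to trail it. The forecaster reasoned that the strong driving force and the diene geometry still present should make the transition state central.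

The geometry of the saddle point is the place to begin. The optimised structure has a single imaginary frequency of 569i cm-1. The path runs in one stage. For the carbon-carbon bond the path opens with a C8-C5 distance of 1.56 Å at the reactant end of the path, and the saddle point has a C8-C5 distance of 1.76 Å at the transition state. The forecast of 2.25 Å for C8-C5 is 0.49 Å longer than the calculated value.

The carbon-oxygen bond is the next to examine. Its path opens with a C7-O2 distance of 1.47 Å at the reactant end of the path, and the saddle point has a C7-O2 distance of 1.91 Å at the transition state. The forecast of 2.05 Å for C7-O2 is 0.14 Å longer than the calculated value and counts as a hit.

The energies of the step come next. For what stands below, energies are given in free energy (low modes after Grimme, 1 atm) at ωB97M-V/def2-TZVP//B3LYP-D3(BJ)/def2-SVP in the gas phase, unless something else is named, and a barrier is counted from the reactant at its lowest located minimum. For the whole step the calculation gives a reaction energy of -57.5 kcal/mol in free energy (low modes after Grimme, 1 atm) between the separate, relaxed molecules of the two sides at ωB97M-V/def2-TZVP//B3LYP-D3(BJ)/def2-SVP in the gas phase. Going from the gas phase to the SMD (solvation model based on density) continuum model of toluene at B3LYP-D3(BJ)/def2-SVP, in electronic energy, moves the barrier, counted from the reactant at its lowest located minimum, by 0.2 kcal/mol, which counts as about the same. Going from the gas phase to the SMD (solvation model based on density) continuum model of acetonitrile at B3LYP-D3(BJ)/def2-SVP, in electronic energy, moves the barrier, counted from the reactant at its lowest located minimum, by 0.5 kcal/mol, which counts as about the same. On the geometries optimised at B3LYP-D3(BJ)/def2-SVP, the saddle point's and those of the minima on both sides, the barrier in free energy (low modes after Grimme, 1 atm) above the reactant at its lowest located minimum in the gas phase comes to 12.1 kcal/mol at B3LYP-D3(BJ)/def2-SVP, 11.6 kcal/mol at B3LYP-D3(BJ)/6-31G(d), 17.3 kcal/mol at M06-2X/def2-TZVP, 17.3 kcal/mol at ωB97X-D/def2-SVP and 17.0 kcal/mol at ωB97M-V/def2-TZVP. The blind forecast of 27.0 kcal/mol for the barrier in free energy (low modes after Grimme, 1 atm) above the reactant at its lowest located minimum at ωB97M-V/def2-TZVP//B3LYP-D3(BJ)/def2-SVP in the gas phase lies 10.0 kcal/mol over the calculated value.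

There remains the state of the bonds at the saddle point, and for this question by bond order is meant the Wiberg bond order in the IAO basis, by charge the IAO charge, at B3LYP-D3(BJ)/def2-SVP. Between the two breaking bonds, the bond order of C8-C5 at the transition state, 0.65, is larger than that of C7-O2, 0.46. In the imaginary mode, C7-O2 makes up 56% of the stretching of the two breaking bonds in the imaginary mode. At C8 the ring bonds show a bond order of 1.10 for C8-C10 at the transition state and a bond order of 1.07 for C8-C11. Those at C7 show a bond order of 1.17 for C1-C7 and a bond order of 1.16 for C7-C6. The bonds drawn double in the reactant show a bond order of 1.71 for C10-C1 and a bond order of 1.68 for C11-C6. In the leaving fragment the saddle point has a bond order of 1.42 for O2-C5. C8-C5 stands at 28% of its change in bond order, and C7-O2 stands at 48% of its change in bond order. On average the two breaking bonds stand at 38% of their change in bond order, with a synchronicity of 0.73 at the transition state. Concerning the position of the saddle point along the path, the blind forecast that the transition state would be central does not hold: the transition state is early.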